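The forecaster saw only the structures, the bonds that change, the level, the medium and what was asked, and it saw no number of the calculation. Energies, lengths, bond orders and charges all lay out of its sight. The reaction as drawn is `C[N:5]([NH2:9])[CH2:3]C.[H]/[N:6]=[CH:7]\ON>>C[CH2:3][CH:7](ON)[NH2:6].[H]/[N:9]=[N:5]\C`. Partner A is `C[CH2:3][N:5](C)[NH2:9]`, which bears H9, C3, N5 and N9, and partner B is `[H]/[N:6]=[CH:7]\ON`, which bears N6 and C7. In partner A, N5 carries a methyl group and an ethyl group, and C3 is the methylene carbon of that ethyl group. N9 bears H9 and one further hydrogen. In partner B, C7 and N6 share a double bond, and C7 also bears the aminooxy group. Two bonds form, C3-C7 and H9-N6, and two break, C3-N5 and N9-H9. N5-N9 rises to a double bond, and C7-N6 drops to a single bond. The reacting atoms C3, N5, N9, H9, N6 and C7 form a ring of six atoms at the transition state. The ethyl carbon moves from N5 to C7, and H9 moves from N9 to N6.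

The forecaster reasoned that the hydrogen part of this transfer would be easy and that the carbon part would be hard. It reasoned that C3 would have to be bonded in part to N5 and C7 at once. The forecaster thought that such a carbon would have its substituents splayed and would be electron poor. The forecaster concluded that this cost should fix the height of the barrier. The hydrogen was expected to be about midway in its transfer at the saddle point, and the forecaster expected the carbon migration to be the more stretched and poorly formed part. The forecaster judged that the transition state as a whole would be central.

The first question concerns the hydrogen in transit. The bond it leaves opens with N9-H9 measuring 1.02 Å at the reactant end of the path. The same bond then shows N9-H9 measuring 1.48 Å at the transition state, and the forecast of 1.22 Å for N9-H9 came out 0.26 Å too short. The new bond to N6 has H9-N6 measuring 1.01 Å at the product end of the path. The calculation also places H9-N6 measuring 1.14 Å at the transition state, and the forecast of 1.30 Å for H9-N6 came out 0.16 Å too long. The two carbon contacts come next. The travelling carbon opens with C3-N5 measuring 1.47 Å at the reactant end of the path, and then comes C3-N5 measuring 2.40 Å at the transition state. Its new bond shows C3-C7 measuring 2.51 Å and C3-C7 measuring 1.53 Å at the product end of the path. The saddle point carries a single imaginary frequency of 779i cm-1, and the path has a single stage. Within that motion, N9-H9 makes up 65% of the stretching of the four forming and breaking bonds in the imaginary mode, and H9-N6 makes up 28% of the stretching of the four forming and breaking bonds in the imaginary mode.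

How far has each bond come? The charges are IAO charges and the bond orders are of Wiberg's kind, in the IAO basis, at B3LYP-D3(BJ)/def2-SVP. The breaking bonds show C3-N5 with a bond order of 0.36 at the transition state and N9-H9 with a bond order of 0.29. The forming bonds come with C3-C7 with a bond order of 0.25 and H9-N6 with a bond order of 0.60. The remaining pair has N5-N9 with a bond order of 1.54 and C7-N6 with a bond order of 1.44. For the hydrogen, N9-H9 has made 67% of its change in bond order, and H9-N6 has made 64% of its change in bond order. For the carbon, C3-N5 has made 64% of its change in bond order, and C3-C7 has made 25% of its change in bond order. The four forming and breaking bonds have made 55% of their change in bond order on average, with a synchronicity of 0.82 at the transition state. The blind forecast that the transition state would be central holds: the saddle point is central. Along the path N9-H9 and H9-N6 change together.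

The energies remain. The level is ωB97M-V/def2-TZVP//B3LYP-D3(BJ)/def2-SVP in the gas phase and the energies are given in electronic energy, unless something else is named; a barrier is counted from the complex of the two partners. The frontier orbitals of the two molecules include the HOMO of partner A at -5.9 eV at B3LYP-D3(BJ)/def2-SVP and the LUMO of partner B at 0.3 eV at B3LYP-D3(BJ)/def2-SVP. The gap from the HOMO of partner A to the LUMO of partner B at B3LYP-D3(BJ)/def2-SVP, 6.2 eV, is smaller than the gap from the HOMO of partner B to the LUMO of partner A at B3LYP-D3(BJ)/def2-SVP, 8.9 eV. The bill for deformation opens with 121.0 kcal/mol of electronic energy to distort partner A into its transition-state shape at B3LYP-D3(BJ)/def2-SVP in the gas phase. Its second item is 14.3 kcal/mol of electronic energy to distort partner B into its transition-state shape at B3LYP-D3(BJ)/def2-SVP in the gas phase. Against these two items stands an electronic interaction energy of -59.8 kcal/mol between the two distorted partners at the transition state at B3LYP-D3(BJ)/def2-SVP in the gas phase. The 121.0 kcal/mol of electronic energy to distort partner A, the 14.3 kcal/mol of electronic energy to distort partner B and the electronic interaction energy of -59.8 kcal/mol between them add up to the barrier of 75.5 kcal/mol in electronic energy above the separated molecules at B3LYP-D3(BJ)/def2-SVP in the gas phase. Between the two ends of the step lies a reaction energy of 7.8 kcal/mol in electronic energy between the minima at the two ends of the path at ωB97M-V/def2-TZVP//B3LYP-D3(BJ)/def2-SVP in the gas phase. The climb itself comes out as a barrier in electronic energy above the complex of the two partners at ωB97M-V/def2-TZVP//B3LYP-D3(BJ)/def2-SVP in the gas phase that comes to 97.5 kcal/mol. The blind forecast of 45.0 kcal/mol for the barrier in electronic energy above the complex of the two partners at ωB97M-V/def2-TZVP//B3LYP-D3(BJ)/def2-SVP in the gas phase came out 52.5 kcal/mol too low.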